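Start with what the drawing shows. In `CNC[CH2:8][CH:7]([NH2:1])[NH2:2]` the carbon C7 carries two amino groups, N1 and N2, one hydrogen, H7, and the methylene carbon C8. C8 sits at the end of a short chain that leads on to a methylamino group. The step written as `CNC[CH2:8][CH:7]([NH2:1])[NH2:2]>>[NH2+:1]=[C-:7][NH2:2].CNC[CH3:8]` cuts the molecule in two. C7-C8 breaks, C7-H7 breaks, and C8-H7 forms, so the hydrogen moves from one carbon to its neighbour while the two carbons part. The three reacting atoms C7, C8 and H7 make up a ring of three atoms at the transition state. What remains of C7 is a carbon with only its two nitrogens, `[NH2:2][C-:7]=[NH2+:1]`, drawn with opposite formal charges on C7 and N1. The other fragment is the amine `[CH3:8]CNC`, in which C8 is now a methyl end.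

What would one expect from these structures alone? The forecaster reasoned that two bonds have to be given up while only one new bond is made, so the barrier should be high. It reasoned that lone-pair donation from the two amino groups into C7 should ease the cost, though a high barrier was still expected. The forecaster judged the step to be endothermic, so the transition state should come late and look like the two separating fragments. It pictured the carbon-carbon bond stretching at the outset, with the hydrogen then expected to be pushed across to C8. The loosening of C7-H7 was expected to run ahead of the making of C8-H7, which should finish only past the top. To the forecaster that separation of carbon-carbon cleavage and hydrogen arrival would amount to a path of two stages over a single transition state.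

Now the path itself. For the conventions, the level is B3LYP-D3(BJ)/def2-SVP in the gas phase and the energies are given in electronic energy, unless something else is named; a barrier is counted from the minimum at the reactant end of the path. For the bond measures, bond orders are Wiberg bond orders in the IAO basis and charges are IAO charges.

The thing to watch on the way up is where the hydrogen stands while the two carbons are moving apart. The calculation gives a point on the reactant side of the top: at 23% of the stretch of the path in which the bonds change the electronic energy at B3LYP-D3(BJ)/def2-SVP in the gas phase is 42.7 kcal/mol above the minimum at the reactant end of the path, with C8-H7 at 2.47 Å (bond order 0.00), C7-H7 at 1.09 Å (0.94), C7-C8 at 2.25 Å (0.67).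

How high is the top? The calculation gives a barrier of 66.7 kcal/mol in electronic energy above the minimum at the reactant end of the path at B3LYP-D3(BJ)/def2-SVP in the gas phase. With the second functional on the same geometries it gives a barrier of 75.3 kcal/mol in electronic energy above the minimum at the reactant end of the path at ωB97M-V/def2-TZVP//B3LYP-D3(BJ)/def2-SVP in the gas phase. On the height: the blind forecast of 60.0 kcal/mol for the barrier in electronic energy above the minimum at the reactant end of the path at B3LYP-D3(BJ)/def2-SVP in the gas phase came out 6.7 kcal/mol too low.

Where does the top lie among the bond changes? According to the calculation, the transition state lies at 49% of the stretch of the path in which the bonds change. On the position: the blind forecast that the transition state would be late does not hold: judged by how far the bond changes have come, the transition state is early.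

How do the three bonds compare at that point? The calculation finds that at the transition state, C7-C8 is further along than C7-H7, and that at the transition state, C8-H7 is less advanced than C7-C8. For the two bonds to the hydrogen the midpoints are the thing to look at: C7-H7 is half changed at 58% of the stretch of the path in which the bonds change, and C8-H7 is half changed at 58% of that stretch. On the sequence: the blind forecast that C7-H7 would change before C8-H7 along the path stays open: the calculation does not settle it.

On the shape of the path: the forecast that the path would run in two stages does not hold: the path runs in one stage.

What is left is the far end, where the question is whose hydrogen H7 has become and how far apart the two carbons stand. There the calculation finds that at 98% of the stretch of the path in which the bonds change the electronic energy at B3LYP-D3(BJ)/def2-SVP in the gas phase is 32.1 kcal/mol above the minimum at the reactant end of the path, with C8-H7 at 1.09 Å (bond order 0.90), C7-H7 at 1.97 Å (0.06), C7-C8 at 2.90 Å (0.04).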